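Two bonds have to be made in `C1CC1[N+:4](=[CH2:7])[O-:6].C[C:3](C)=[CH:1]OC(F)(F)F>>C[C:3]1(C)[CH2:7][N:4](C2CC2)[O:6][C@@H:1]1OC(F)(F)F`: C7-C3 and O6-C1. As drawn, from left to right, this step is a 1,3-dipolar cycloaddition of a nitrone to an alkene. No bond is drawn as broken; instead, C7-N4 drops to a single bond and C3-C1 drops to a single bond. N4-O6 is drawn as a single bond on both sides.

The structures show what each atom brings. In the nitrone, C7 is a methylene end joined to N4 by a double bond. N4 carries the formal positive charge and a cyclopropyl ring, and O6 carries the formal negative charge and is bonded to N4 alone. In the alkene, C3 holds two methyl groups, while C1 holds one hydrogen and the trifluoromethoxy group.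

The drawn product `C[C:3]1(C)[CH2:7][N:4](C2CC2)[O:6][C@@H:1]1OC(F)(F)F` contains a ring of five atoms. Read around this ring, the atoms run C3, C7, N4, O6, C1 and back to C3. N4 and O6 carry no formal charge there and the cyclopropyl ring stays on N4. C3 now has four carbon neighbours, and C1 is bonded to O6, C3, the oxygen of the trifluoromethoxy group and one hydrogen, with its configuration drawn. The transition state in the calculation is endo.

For all that comes next, energies are given in electronic energy at B3LYP-D3(BJ)/def2-SVP in the gas phase and a barrier is counted from the complex of the two partners, unless something else is named. Throughout, bond orders are Wiberg bond orders in the IAO basis.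

The atoms to look at along the path are C7 and C3, then O6 and C1. At 4% of the stretch of the path in which the bonds change, the electronic energy at B3LYP-D3(BJ)/def2-SVP in the gas phase is 8.4 kcal/mol above the complex of the two partners, with C7-C3 at 2.64 Å (bond order 0.06), O6-C1 at 2.49 Å (0.07).

How high is the barrier? The calculation gives an 18.2 kcal/mol barrier at B3LYP-D3(BJ)/def2-SVP in the gas phase, in electronic energy, above the complex of the two partners, next to a 22.4 kcal/mol barrier at ωB97M-V/def2-TZVP//B3LYP-D3(BJ)/def2-SVP in the gas phase, in electronic energy, above the complex of the two partners.

Where does the transition state lie? The transition state comes at 43% of the stretch of the path in which the bonds change.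

How far have the forming bonds come at that point? Early or late is judged here by the bond orders: on average the two forming bonds have come 37% of their way at the transition state (early under 40%, late over 60%), which makes it early; the place on the way, in per cent of the stretch, is a second measure. The path has a single stage.

The atoms to return to are again C7 and C3, then O6 and C1, the pairs that the drawn product links. At 96% of the stretch of the path in which the bonds change, the electronic energy at B3LYP-D3(BJ)/def2-SVP in the gas phase is 15.9 kcal/mol below the complex of the two partners, with C7-C3 at 1.59 Å (bond order 0.94), O6-C1 at 1.52 Å (0.91). The point at 96% of that stretch is not the path's end: its energy stands 10.8 kcal/mol above the minimum at the product end of the path. The calculation finds a reaction energy of -26.7 kcal/mol at B3LYP-D3(BJ)/def2-SVP in the gas phase, in electronic energy, between the minima at the two ends of the path.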